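Notes to self on `CN(C)[C:3](=[CH2:2])[O:8][CH2:9]/[CH:6]=[CH:5]/CC#N>>CN(C)[C:3]([CH2:2][C@@H:5](CC#N)[CH:6]=[CH2:9])=[O:8]`. Start with what sits where in the reactant `[CH2:2]=[C:3]([O:8][CH2:9]/[CH:6]=[CH:5]/CC#N)N(C)C`. C3 carries three things: the methylene end C2 by a double bond, the dimethylamino group, and the oxygen O8. O8 is tied to the methylene C9, C9 to C6, and C6 is doubly bonded to C5 in a trans alkene. C5 bears a methylene that ends in a cyano group. Counting C2, C3, O8, C9, C6, C5 gives the six reacting atoms, and they make up the ring of the transition state, a chair.

Bookkeeping from the drawings, reactant to product `[CH2:9]=[CH:6][C@H:5](CC#N)[CH2:2][C:3](=[O:8])N(C)C`. C2-C5 forms. O8-C9 breaks. C3-O8 rises to a double bond, which gives the amide carbonyl. C9-C6 rises to a double bond, which gives the vinyl group. C2-C3 drops to a single bond, and C6-C5 drops to a single bond. C5 ends up as a stereocentre that holds the cyanomethyl group, the vinyl group and the new link to C2.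

What one would expect from the structures alone. The forecaster reasoned that the dimethylamino group pushes electron density into the C2 end and supports C3 as the carbon-oxygen bond loosens. It reasoned that the barrier should therefore sit below that of a plain allyl vinyl ether. The cyanomethyl group was thought to matter only slightly. The forecaster thought that the weaker carbon-oxygen bond would give way ahead of the carbon-carbon bond closure, yet it expected a single transition state with no intermediate. The forecaster argued that a carbonyl replacing a carbon-carbon double bond should release much energy, so the transition state should come early.

Now the computed path. Conventions once: what follows is electronic energy at B3LYP-D3(BJ)/def2-SVP in the gas phase wherever nothing else is named, with each barrier counted from the minimum at the reactant end of the path. Also, by bond order is meant the Wiberg bond order in the IAO basis, by charge the IAO charge.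

The place to look is the top of the profile, at the two ends of the six-atom ring where one bond opens and the other closes: 40% into the stretch of the path in which the bonds change, the electronic energy at B3LYP-D3(BJ)/def2-SVP in the gas phase stands at 18.2 kcal/mol above the minimum at the reactant end of the path; C2-C5 is 2.34 Å long (bond order 0.32), O8-C9 is 1.83 Å long (0.50). As for the saddle point, the transition state lies at 40% of the stretch of the path in which the bonds change. For the climb the calculation finds a barrier in electronic energy above the minimum at the reactant end of the path at B3LYP-D3(BJ)/def2-SVP in the gas phase that comes to 18.2 kcal/mol. A single-point energy on the same geometry yields a barrier in electronic energy above the minimum at the reactant end of the path at ωB97M-V/def2-TZVP//B3LYP-D3(BJ)/def2-SVP in the gas phase that comes to 23.2 kcal/mol. On the height, the blind forecast of 24.0 kcal/mol for the barrier in electronic energy above the minimum at the reactant end of the path at B3LYP-D3(BJ)/def2-SVP in the gas phase was 5.8 kcal/mol too high.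

Where on the path does the top sit? The blind forecast that the transition state would be early holds: judged by how far the bond changes have come, the transition state is early.

Next question for my own checking: how do the two sigma bonds pace themselves? For the closing bond, C2-C5 is half changed at 53% of the stretch of the path in which the bonds change. For the opening bond, O8-C9 is half changed at 42% of that stretch. The sequence: the blind forecast that O8-C9 would change before C2-C5 along the path has the numbers leaning in its favour: they put O8-C9 ahead, though not by enough on every measure for a firm call.

As to the shape of the path, the forecast that the path would run in one stage holds: along the path the bonds change in one stage.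

Last, go to the product end of the stretch and look at the same two distances again, now with the amide carbonyl and the vinyl group in place: 97% into the stretch of the path in which the bonds change, the electronic energy at B3LYP-D3(BJ)/def2-SVP in the gas phase stands at 16.6 kcal/mol below the minimum at the reactant end of the path; C2-C5 is 1.68 Å long (bond order 0.91), O8-C9 is 2.35 Å long (0.05).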